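Given only `c1n[c:3](cc2c1nnn2-c1ccc(cc1)OC)[Cl:5].C[S-:6]>>C[S:6][c:3]1ncc2c(c1)n(nn2)-c1ccc(cc1)OC.[Cl-:5]`, the forecaster reasoned that the ring nitrogen beside C3 could carry negative charge building up in the ring. The step is an attack by an anion on an aromatic carbon that carries a halogen. The substrate is a fused bicycle: a six-membered ring holding one nitrogen, joined to a triazole, and a triazole nitrogen carries a methoxyphenyl group. In the drawing, C3 bears the chlorine, and S6 is the negatively charged sulfur of the methanethiolate. C3-S6 forms and C3-Cl5 breaks.

The forecaster reasoned that the fused triazole would also withdraw electrons and help spread that charge. The forecaster judged the methanethiolate to be a soft nucleophile with its charge spread out. Such a nucleophile should face a real barrier even in the gas phase. The two partners should have to give up some of their binding to each other. The forecaster expected the electron deficiency of the ring to reduce that cost. The forecaster pictured one single displacement, with sulfur attack and chloride departure coupled in one event. The forecaster expected C3-S6 at the saddle to be well formed, and longer than in a normal aryl sulfide. The forecaster also expected C3-Cl5 to be clearly stretched beyond its length in the reactant, since chloride departure should be coupled to the sulfur attack.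

Now to the calculation. Energies and coordinates were taken from a neural network potential, OrbMol v2. Barriers start from the partners' complex, in gas-phase electronic energy.

How high is this step? The calculation puts it at a 19.9 kcal/mol barrier. The blind guess of 14.0 kcal/mol for the barrier lies 5.9 kcal/mol under the calculated value. For the step as a whole, the energy balance comes out as a reaction energy of -30.5 kcal/mol between the two end minima, the products lying together as one complex. A single arrangement and conformer of the partners was followed, and a lower one is not ruled out.

Next, the two bonds at the saddle point. Bond orders (Wiberg) and charges stem from GFN2-xTB. The forming bond shows a C3-S6 bond order of 0.29 at the transition state. For scale, the optimised structures have C3-S6 at 1.77 Å in the path's last minimum, beside a C3-S6 length of 2.55 Å at the saddle point. The guess of 2.15 Å for C3-S6 is 0.40 Å shorter than the calculated value.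

Then the bond to chlorine, which shows a C3-Cl5 bond order of 0.92. Its lengths are C3-Cl5 measuring 1.74 Å at the path's reactant end, beside C3-Cl5 at 1.77 Å at the saddle. The forecast of 2.05 Å for C3-Cl5 is 0.28 Å longer than the calculated value. The potential stands in for ωB97M-V in def2-TZVPD. One shift fitted to DFT on steps of this kind lowered the energy of the saddle point by three tenths of a kcal/mol.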